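Question: for the fragmentation of `C[C:6](=O)[O:1][CH2:5]CN` into `NCC=O` and `CC=O`, describe the step from its structures and state what barrier each level of theory assigns to it.

Answer. Two bonds break, C5-H5 and C6-O1, and one bond forms, C6-H5. With its labels the reaction is `C[C:6](=O)[O:1][CH2:5]CN>>NC[CH:5]=[O:1].C[CH:6]=O`. In the reactant, O1 links the acyl carbon C6 to the methylene carbon C5, and H5 is one of the hydrogens on C5. H5 passes from C5 to C6 while the link between C6 and O1 is given up. O1 stays on C5, and C5-O1 rises to a double bond. One fragment then carries the aminomethyl group on a new aldehyde carbon, C5. The other fragment is the acetyl unit, closed off at C6 by H5. At the saddle point the reacting atoms C5, H5, C6 and O1 form a ring of four atoms. The saddle point and the minima on both sides of it were optimised at B3LYP-D3(BJ)/def2-SVP; every other level enters as a single point on those structures.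

How high is the barrier of this hydrogen shift, and what does each of the other levels make of it? A convention comes before any energy: unless something else is named, an energy here is an electronic energy at B3LYP-D3(BJ)/def2-SVP in the gas phase, and a barrier is counted from the minimum at the reactant end of the path. For the climb to the four-membered saddle point, keeping the structures of the saddle point and of the minima on both sides as B3LYP-D3(BJ)/def2-SVP gave them, the barrier in electronic energy above the minimum at the reactant end of the path in the gas phase is 75.1 kcal/mol at B3LYP-D3(BJ)/def2-SVP, 78.8 kcal/mol at M06-2X/def2-TZVP and 77.1 kcal/mol at ωB97M-V/def2-TZVP.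

What does the step cost between its end points? The geometry's own level yields a 23.3 kcal/mol reaction energy in electronic energy between the minima at the two ends of the path at B3LYP-D3(BJ)/def2-SVP in the gas phase. Next stands a 26.4 kcal/mol reaction energy in electronic energy between the minima at the two ends of the path at M06-2X/def2-TZVP//B3LYP-D3(BJ)/def2-SVP in the gas phase. The third value is a 24.6 kcal/mol reaction energy in electronic energy between the minima at the two ends of the path at ωB97M-V/def2-TZVP//B3LYP-D3(BJ)/def2-SVP in the gas phase.

Now the shifts of the barrier, in the same order of levels. Set against B3LYP-D3(BJ)/def2-SVP, M06-2X/def2-TZVP//B3LYP-D3(BJ)/def2-SVP raises the barrier, counted from the minimum at the reactant end of the path, by 3.7 kcal/mol, both in electronic energy in the gas phase. Set against B3LYP-D3(BJ)/def2-SVP, ωB97M-V/def2-TZVP//B3LYP-D3(BJ)/def2-SVP raises the barrier, counted from the minimum at the reactant end of the path, by 2.0 kcal/mol, both in electronic energy in the gas phase.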